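I read the drawing: `C1CC1[C:6]#[N+:9][O-:2].O=C/[CH:4]=[CH:5]/c1ccco1>>O=C[C@H:4]1[O:2][N:9]=[C:6](C2CC2)[C@@H:5]1c1ccco1`. On the left, C6 carries a cyclopropyl ring and is bonded to N9, and N9 carries O2. N9 has a formal positive charge and O2 a formal negative one. In the other molecule, C4 carries the aldehyde group and C5 carries the furan ring. C5 and C4 share a double bond. Two bonds form: C6-C5 and O2-C4. C5-C4 drops to a single bond. C6-N9 is drawn triple on the left and double on the right. In the product, C4, O2, N9, C6 and C5 stand in one ring.

The step drawn here, read from left to right, is a 1,3-dipolar cycloaddition of a nitrile oxide to an alkene.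

The saddle point and the minima on both sides were optimised at B3LYP-D3(BJ)/def2-SVP. At the saddle point the reacting atoms form a ring of five atoms. The carbonyl group on C4 is s-cis: its oxygen lies on the same side of its bond to C4 as the double bond C5-C4. I have three questions now. What does each other level do to the barrier on these same structures? How high is the barrier at each level? What is the reaction energy at each?

The setting, unless another is named: electronic energy, B3LYP-D3(BJ)/def2-SVP, the gas phase; a barrier is measured from the separated molecules. I keep the structures and change the level alone. I start with the two levels that carry the name of the geometry's own functional. Going from B3LYP-D3(BJ)/def2-SVP to B3LYP/6-31G(d)//B3LYP-D3(BJ)/def2-SVP, in electronic energy in the gas phase, raises the barrier, counted from the separated molecules, by 8.0 kcal/mol (this shift includes the effect of dropping the dispersion correction). Then, going from B3LYP-D3(BJ)/def2-SVP to B3LYP-D3(BJ)/def2-TZVP//B3LYP-D3(BJ)/def2-SVP, in electronic energy in the gas phase, raises the barrier, counted from the separated molecules, by 4.5 kcal/mol. The next two levels share one functional and differ in basis set. Going from B3LYP-D3(BJ)/def2-SVP to M06-2X/6-311+G(d,p)//B3LYP-D3(BJ)/def2-SVP, in electronic energy in the gas phase, raises the barrier, counted from the separated molecules, by 5.7 kcal/mol. Then, going from B3LYP-D3(BJ)/def2-SVP to M06-2X/def2-TZVP//B3LYP-D3(BJ)/def2-SVP, in electronic energy in the gas phase, raises the barrier, counted from the separated molecules, by 8.5 kcal/mol. One level remains. Going from B3LYP-D3(BJ)/def2-SVP to ωB97M-V/def2-TZVP//B3LYP-D3(BJ)/def2-SVP, in electronic energy in the gas phase, raises the barrier, counted from the separated molecules, by 4.1 kcal/mol.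

Now I turn to the barriers themselves, in the same order of levels. One set of structures, the saddle point and the minima on both sides as optimised at B3LYP-D3(BJ)/def2-SVP, gives a barrier in electronic energy above the separated molecules in the gas phase of 7.7 kcal/mol at B3LYP-D3(BJ)/def2-SVP, 15.7 kcal/mol at B3LYP/6-31G(d), 12.2 kcal/mol at B3LYP-D3(BJ)/def2-TZVP, 13.4 kcal/mol at M06-2X/6-311+G(d,p), 16.2 kcal/mol at M06-2X/def2-TZVP and 11.8 kcal/mol at ωB97M-V/def2-TZVP.

The reaction energy comes next, again level by level. The calculation gives a reaction energy of -31.6 kcal/mol at B3LYP-D3(BJ)/def2-SVP in the gas phase, in electronic energy, between the separate, relaxed molecules of the two sides. I set a reaction energy of -25.9 kcal/mol at B3LYP/6-31G(d)//B3LYP-D3(BJ)/def2-SVP in the gas phase, in electronic energy, between the separate, relaxed molecules of the two sides beside it, and then a reaction energy of -26.2 kcal/mol at B3LYP-D3(BJ)/def2-TZVP//B3LYP-D3(BJ)/def2-SVP in the gas phase, in electronic energy, between the separate, relaxed molecules of the two sides. For the next two levels I have a reaction energy of -39.0 kcal/mol at M06-2X/6-311+G(d,p)//B3LYP-D3(BJ)/def2-SVP in the gas phase, in electronic energy, between the separate, relaxed molecules of the two sides and a reaction energy of -35.8 kcal/mol at M06-2X/def2-TZVP//B3LYP-D3(BJ)/def2-SVP in the gas phase, in electronic energy, between the separate, relaxed molecules of the two sides. The list ends with a reaction energy of -41.6 kcal/mol at ωB97M-V/def2-TZVP//B3LYP-D3(BJ)/def2-SVP in the gas phase, in electronic energy, between the separate, relaxed molecules of the two sides.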